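The bonds to be made and broken carry their atom labels in `C[C:1]1(C)NC(O)[CH:4]1[OH:6]>>C[CH:1](C)NC(O)[CH:4]=[O:6]`. What changes in this step is this: a carbon-hydrogen bond forms, a carbon-carbon bond breaks, a hydrogen-oxygen bond breaks and a carbon-oxygen single bond becomes a double bond; the class of this step holds steps that start from one molecule, taken from two public data sets and computed anew, that share one pattern of such changes with it. For the class it counts which bonds change and which of them share an atom, nothing else in the molecule; no member has more than 10 non-hydrogen atoms.

C1-H6 is the one new bond to make, O6-H6 and C1-C4 are the two to break, and C4-O6 rises to a double bond. The reactant is an azetidine, a saturated ring of four atoms: one nitrogen and three carbons. The nitrogen bears a hydrogen and is joined on one side to C1 and on the other to an unlabelled carbon. That unlabelled carbon bears a hydroxyl group and a hydrogen, and it is also joined to C4. C1 bears two methyl groups and is bonded to the ring nitrogen and to C4. C4 bears a hydrogen and the oxygen O6, and O6 bears H6, which gives the reactant a second hydroxyl group on the neighbouring ring carbon. The atoms C1 and C4 are directly bonded in the reactant, and H6 sits two bonds away from C4 through O6. The product is an open chain. C1 now bears the former H6, making an isopropyl group on the nitrogen, and C4 is an aldehyde carbon, double-bonded to O6 and attached to the carbon with the other hydroxyl group. At the saddle point the reacting atoms C1, C4, O6 and H6 form a ring of four atoms.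

Measured from the minimum at the reactant end of the path, the two barriers share one level, B3LYP-D3(BJ)/def2-SVP, which also gave geometries and harmonic frequencies; the gas counts as ideal, 1 atm, 298.15 K; in this class one molecule passes through the saddle point. Three terms lead from the electronic barrier to the free energy of activation: zero-point energy, thermal enthalpy, and minus the temperature times the entropy, each as a change. This step's barrier goes from 76.2 kcal/mol in electronic energy to 71.8 kcal/mol in free energy: by -4.4 kcal/mol. The entropy term alone comes to -0.3 kcal/mol: a single molecule keeps its translation and nearly all its rotation on the way to the saddle point. Four in five of 191 counted steps of the class show a correction from -6.4 kcal/mol to -3.9 kcal/mol, median -5.2 kcal/mol; this step's correction lies inside that range. A margin of 1.3 kcal/mol around the electronic barrier less 5.2 kcal/mol took in at least four in five of these steps: keep it for a further step. Here: 71.0 kcal/mol with the median correction, 71.8 kcal/mol by the calculation: 0.8 kcal/mol apart, inside the margin.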